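Start with what sits on the reacting atoms in `CO[c:4]1[cH:7][cH:9][cH:3]c(=O)[o:2]1.CC(=O)[C:5]#[CH:1]>>CO[C@@:4]12[CH:7]=[CH:9][C@@H:3](C(=O)[O:2]1)[CH:1]=[C:5]2C(C)=O`. On the ring, C4 carries the methoxy group and is bonded to the ring oxygen O2, while C3 carries a hydrogen and stands next to the ring carbonyl carbon. On the other partner, C5 carries the acetyl group and C1 carries a hydrogen. Two new bonds form, C3-C1 and C4-C5. Inside the old ring, C3-C9 drops to a single bond, C7-C4 drops to a single bond, and C9-C7 rises to a double bond; in the other partner, C1-C5 drops from a triple to a double bond. The methoxy group stays on C4 and the acetyl group stays on C5.

The step drawn here, read from left to right, is a Diels-Alder reaction of a 2-pyrone with an alkyne.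

How high is the barrier of this step? And what becomes of that number when the kind of energy or the starting point of the count is changed?

The level is ωB97M-V/def2-TZVP//B3LYP-D3(BJ)/def2-SVP in the gas phase and the energies are given in electronic energy, unless something else is named; a barrier is counted from the separated molecules. For this saddle point the calculation arrives at a barrier in electronic energy above the separated molecules at ωB97M-V/def2-TZVP//B3LYP-D3(BJ)/def2-SVP in the gas phase that comes to 17.0 kcal/mol. Vibrations enter next, and the zero-point correction brings a barrier in electronic energy with zero-point energy above the separated molecules at ωB97M-V/def2-TZVP//B3LYP-D3(BJ)/def2-SVP in the gas phase that comes to 18.1 kcal/mol. Enthalpy is the next stop, with a barrier in enthalpy above the separated molecules at ωB97M-V/def2-TZVP//B3LYP-D3(BJ)/def2-SVP in the gas phase that comes to 17.6 kcal/mol. Then comes free energy, where the step shows a barrier in free energy (harmonic, 1 atm) above the separated molecules at ωB97M-V/def2-TZVP//B3LYP-D3(BJ)/def2-SVP in the gas phase that comes to 31.0 kcal/mol. Going from electronic energy to free energy (harmonic, 1 atm) at B3LYP-D3(BJ)/def2-SVP in the gas phase raises the barrier, counted from the separated molecules, by 14.0 kcal/mol.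

The low modes can be handled in another way. The treatment after Grimme gives each vibration an entropy between that of a harmonic oscillator and that of a free rotor, closer to the rotor the softer the vibration, while zero-point energy and enthalpy stay harmonic. That treatment yields a barrier in free energy (low modes after Grimme, 1 atm) above the separated molecules at ωB97M-V/def2-TZVP//B3LYP-D3(BJ)/def2-SVP in the gas phase that comes to 31.9 kcal/mol. The standard state remains. Two further barriers belong to it: a barrier in free energy (harmonic, 1 M) above the separated molecules at ωB97M-V/def2-TZVP//B3LYP-D3(BJ)/def2-SVP in the gas phase that comes to 29.1 kcal/mol and a barrier in free energy (low modes after Grimme, 1 M) above the separated molecules at ωB97M-V/def2-TZVP//B3LYP-D3(BJ)/def2-SVP in the gas phase that comes to 30.0 kcal/mol.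

From where is the barrier counted? From the complex, the calculation places a barrier in electronic energy above the complex of the two partners at ωB97M-V/def2-TZVP//B3LYP-D3(BJ)/def2-SVP in the gas phase that comes to 23.9 kcal/mol. The same zero carries a barrier in free energy (harmonic, 1 atm) above the complex of the two partners at ωB97M-V/def2-TZVP//B3LYP-D3(BJ)/def2-SVP in the gas phase that comes to 26.9 kcal/mol. Counted from the complex of the two partners the barrier in electronic energy at B3LYP-D3(BJ)/def2-SVP in the gas phase is 9.3 kcal/mol higher than counted from the separated molecules. Keep basis-set superposition in mind: with a double-zeta basis, partners that sit close use each other's basis functions, so the complex and the saddle point both come out a few kcal/mol too low relative to the separated molecules.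

Where does the step lead? The path shows a -24.1 kcal/mol reaction energy in electronic energy between the minima at the two ends of the path at B3LYP-D3(BJ)/def2-SVP in the gas phase. The step has a -29.2 kcal/mol reaction energy in electronic energy between the minima at the two ends of the path at ωB97M-V/def2-TZVP//B3LYP-D3(BJ)/def2-SVP in the gas phase.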